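Five atoms form the ring at the saddle point of `COC[C:8]#[C:1][C:6](C)(C)[O:7][S:2]C>>COC[C:8](=[C:1]=[C:6](C)C)[S@:2](C)=[O:7]`: C8, C1, C6, O7 and S2. As drawn, from left to right, this step is a [2,3]-sigmatropic rearrangement of a propargylic sulfenate to an allenyl sulfoxide.

Which bonds change in the drawing? On the left, O7 is bonded to C6 and to S2, C6 carries two methyl groups, S2 carries one methyl group, and C8 carries the methoxymethyl group. C8-S2 forms and C6-O7 breaks. C1-C6 rises to a double bond, and so does O7-S2. C8-C1, drawn triple on the left, is drawn double on the right.

The saddle point and the minima on both sides were optimised at B3LYP-D3(BJ)/def2-SVP, and each further level here is a single point on those geometries. How high is the barrier at that level, what is the reaction energy, and what do other levels give on the same geometries?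

Here the level is B3LYP-D3(BJ)/def2-SVP in the gas phase, energies are told in electronic energy and a barrier is measured from the reactant at its lowest located minimum, save where something else is named. The calculation gives a barrier of 17.4 kcal/mol at B3LYP-D3(BJ)/def2-SVP in the gas phase, in electronic energy, above the reactant at its lowest located minimum. Beside that barrier stands a 4.7 kcal/mol reaction energy at B3LYP-D3(BJ)/def2-SVP in the gas phase, in electronic energy, between the reactant and the product, each at its lowest located minimum.

What does a new basis set give while the functional stays? On the same geometries, B3LYP-D3(BJ)/def2-TZVP comes to a barrier of 12.5 kcal/mol at B3LYP-D3(BJ)/def2-TZVP//B3LYP-D3(BJ)/def2-SVP in the gas phase, in electronic energy, above the reactant at its lowest located minimum. With it comes a -7.2 kcal/mol reaction energy at B3LYP-D3(BJ)/def2-TZVP//B3LYP-D3(BJ)/def2-SVP in the gas phase, in electronic energy, between the reactant and the product, each at its lowest located minimum. With B3LYP-D3(BJ)/def2-SVP as the reference, B3LYP-D3(BJ)/def2-TZVP//B3LYP-D3(BJ)/def2-SVP gives a barrier, counted from the reactant at its lowest located minimum, that is 4.9 kcal/mol lower, in electronic energy in the gas phase.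

What does a new functional give on the original basis set? On the same geometries, the next level yields a barrier of 18.4 kcal/mol at PBE0-D3(BJ)/def2-SVP//B3LYP-D3(BJ)/def2-SVP in the gas phase, in electronic energy, above the reactant at its lowest located minimum. Its partner is a 3.3 kcal/mol reaction energy at PBE0-D3(BJ)/def2-SVP//B3LYP-D3(BJ)/def2-SVP in the gas phase, in electronic energy, between the reactant and the product, each at its lowest located minimum.

And the third functional, taken with two basis sets? On the first of them those geometries give a barrier of 23.8 kcal/mol at ωB97X-D/def2-SVP//B3LYP-D3(BJ)/def2-SVP in the gas phase, in electronic energy, above the reactant at its lowest located minimum, paired with a 6.9 kcal/mol reaction energy at ωB97X-D/def2-SVP//B3LYP-D3(BJ)/def2-SVP in the gas phase, in electronic energy, between the reactant and the product, each at its lowest located minimum. With B3LYP-D3(BJ)/def2-SVP as the reference, ωB97X-D/def2-SVP//B3LYP-D3(BJ)/def2-SVP gives a barrier, counted from the reactant at its lowest located minimum, that is 6.4 kcal/mol higher, in electronic energy in the gas phase. The second, on the same geometries, comes to a barrier of 21.6 kcal/mol at ωB97X-D/6-311+G(d,p)//B3LYP-D3(BJ)/def2-SVP in the gas phase, in electronic energy, above the reactant at its lowest located minimum, paired with a 3.6 kcal/mol reaction energy at ωB97X-D/6-311+G(d,p)//B3LYP-D3(BJ)/def2-SVP in the gas phase, in electronic energy, between the reactant and the product, each at its lowest located minimum. With B3LYP-D3(BJ)/def2-SVP as the reference, ωB97X-D/6-311+G(d,p)//B3LYP-D3(BJ)/def2-SVP gives a barrier, counted from the reactant at its lowest located minimum, that is 4.2 kcal/mol higher, in electronic energy in the gas phase.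

One functional remains. What does it give for this saddle point? The answer is a barrier of 21.3 kcal/mol at M06-2X/def2-TZVP//B3LYP-D3(BJ)/def2-SVP in the gas phase, in electronic energy, above the reactant at its lowest located minimum. The two ends of the step then stand at a -0.1 kcal/mol reaction energy at M06-2X/def2-TZVP//B3LYP-D3(BJ)/def2-SVP in the gas phase, in electronic energy, between the reactant and the product, each at its lowest located minimum. With B3LYP-D3(BJ)/def2-SVP as the reference, M06-2X/def2-TZVP//B3LYP-D3(BJ)/def2-SVP gives a barrier, counted from the reactant at its lowest located minimum, that is 3.9 kcal/mol higher, in electronic energy in the gas phase.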